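A: How far does the barrier for splitting this ring differ from one level of theory to the next?

B: Begin with the ring of atoms in which the bonds change, and with the reaction as drawn: `C[CH:4]1[NH:9][C:2](=O)[CH:5]1N>>C/[CH:4]=[CH:5]/N.O=[C:2]=[NH:9]`. At the saddle point the reacting atoms C4, N9, C2 and C5 form a ring of four atoms. Now read across the arrow. C5-C2 breaks, and C4-N9 breaks. C5-C4 rises to a double bond, and N9-C2 rises to a double bond. One product carries the methyl group on C4 and the amino group on C5; the other holds N9, C2 and the oxygen.

The saddle point and the minima on both sides were optimised at B3LYP-D3(BJ)/def2-SVP, and every other level here is a single point on those geometries. That leaves two open questions. How high is the barrier at the geometry's own level, and what does each other level give for this one saddle point? The level is B3LYP-D3(BJ)/def2-SVP in the gas phase and the energies are given in electronic energy, unless something else is named; a barrier is counted from the minimum at the reactant end of the path. On that footing the step has a barrier of 48.6 kcal/mol in electronic energy above the minimum at the reactant end of the path at B3LYP-D3(BJ)/def2-SVP in the gas phase. Its two ends are separated by a reaction energy of 3.7 kcal/mol in electronic energy between the minima at the two ends of the path at B3LYP-D3(BJ)/def2-SVP in the gas phase.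

A: What happens with the dispersion term left out?

B: That single point gives a barrier of 49.2 kcal/mol in electronic energy above the minimum at the reactant end of the path at B3LYP/def2-SVP//B3LYP-D3(BJ)/def2-SVP in the gas phase. The two ends then stand at a reaction energy of 3.0 kcal/mol in electronic energy between the minima at the two ends of the path at B3LYP/def2-SVP//B3LYP-D3(BJ)/def2-SVP in the gas phase. Put as a shift, at B3LYP-D3(BJ)/def2-SVP, in electronic energy, the D3(BJ) dispersion term moves the barrier, counted from the minimum at the reactant end of the path, by 0.7 kcal/mol, which counts as about the same.

A: And the two remaining levels?

B: For the first of them, the calculation arrives at a barrier of 52.3 kcal/mol in electronic energy above the minimum at the reactant end of the path at M06-2X/def2-TZVP//B3LYP-D3(BJ)/def2-SVP in the gas phase. Beside it stands a reaction energy of 3.3 kcal/mol in electronic energy between the minima at the two ends of the path at M06-2X/def2-TZVP//B3LYP-D3(BJ)/def2-SVP in the gas phase. In electronic energy in the gas phase, the change from B3LYP-D3(BJ)/def2-SVP to M06-2X/def2-TZVP//B3LYP-D3(BJ)/def2-SVP raises the barrier, counted from the minimum at the reactant end of the path, by 3.7 kcal/mol.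

For the second, on the same structures, the step has a barrier of 52.1 kcal/mol in electronic energy above the minimum at the reactant end of the path at ωB97M-V/def2-TZVP//B3LYP-D3(BJ)/def2-SVP in the gas phase. Its ends are separated by a reaction energy of 5.8 kcal/mol in electronic energy between the minima at the two ends of the path at ωB97M-V/def2-TZVP//B3LYP-D3(BJ)/def2-SVP in the gas phase. In electronic energy in the gas phase, the change from B3LYP-D3(BJ)/def2-SVP to ωB97M-V/def2-TZVP//B3LYP-D3(BJ)/def2-SVP raises the barrier, counted from the minimum at the reactant end of the path, by 3.6 kcal/mol.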